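Let us put on the board what the forecaster could see, and what not. It could see the reactant `[H]/[N:3]=[CH:1]/[C:6](/C(C)=C/C)=[CH2:4]` and the two products, `[NH2+:3]=[CH-:1]` and `C/C=C(\C)[C:6]#[CH:4]`, along with the list of bonds that change. It could see no length, no bond order and no energy of the calculation.

We read the drawing ourselves before we go on. In the reactant N3 is double-bonded to C1, C1 is bonded to C6, and C6 carries a double bond to C4, the methylene carbon that bears H4. C6 also carries the butenyl group, which appears unchanged in the enyne product. Between reactant and products N3-H4 forms, C6-C1 breaks and C4-H4 breaks. In the drawn enyne, C6 and C4 share a triple bond. The reacting atoms N3, C1, C6, C4 and H4 make up a ring of five at the transition state.

Now the reasoning from the structures alone. The forecaster reasoned that the products, a carbene-like fragment and an alkyne, would be costly to make. It argued that a strong carbon-carbon bond and a strong vinylic bond to hydrogen would be given up, and that a new bond from nitrogen to hydrogen plus one extra pi bond would repay them only in part. The barrier was expected to lie above that cost. The forecaster thought that the five-membered arrangement would be an awkward one for handing over a hydrogen. It also thought that the butenyl group would stay conjugated with the developing triple bond, and that this would help only slightly. On the look of the transition state, the forecaster reasoned that a step so costly should have a transition state resembling the products. H4 was expected to sit close to N3, at a distance somewhat beyond a normal bond of that kind. The bond from C4 to H4 was expected to be considerably stretched. The forecaster weighed a picture with the hydrogen in the middle, and it argued that a vinyl-anion-like C4 facing a protonated nitrogen should push the hydrogen toward nitrogen. It committed to a late transition state.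

The saddle point and the energies are the RGD1 data set's: electronic energies at B3LYP-D3/TZVP in the gas phase, each side as the set optimised it, each molecule on its own. The set assigned the saddle point to this reaction with a trained classifier and reports no path followed from it at a DFT level. Bond orders (Wiberg, IAO basis) and IAO charges are ours, at B3LYP-D3(BJ)/def2-SVP on the set's geometries.

We begin with the hydrogen, seen from the nitrogen side. The optimised saddle point has N3-H4 at 1.10 Å at the transition state, and the forecast of 1.15 Å for N3-H4 came out 0.05 Å too long, which counts as a hit. Seen from the carbon side, the same structure shows C4-H4 at 1.77 Å. On that distance, the forecast of 1.65 Å for C4-H4 came out 0.12 Å too short, which counts as a hit. The third bond of the ring is the one between the two fragments, and here we find C6-C1 at 2.22 Å.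

The bond orders give the same picture in another currency. For the hydrogen we have a bond order of 0.69 for N3-H4 and a bond order of 0.19 for C4-H4. At the transition state, C4-H4 and N3-H4 are about equally far along. For the carbon skeleton the calculation gives a bond order of 0.33 for C6-C1 at the transition state and a bond order of 2.43 for C6-C4. As shares of the whole change: N3-H4 has made 77% of its change in bond order, C4-H4 has made 80% of its change in bond order, and C6-C1 has made 68% of its change in bond order. On average the three forming and breaking bonds stand at 75% of their change in bond order. That brings us to where the saddle point stands between the two sides: the blind forecast that the transition state would be late holds: the saddle point is late.

Now the energies. The two sides are set apart by a 75.1 kcal/mol reaction energy. For the back reaction we note a reverse barrier above the separate products that comes to 11.1 kcal/mol. In the forward direction the computed result is an 86.2 kcal/mol barrier above the reactant; the blind forecast of 100.0 kcal/mol for the barrier came out 13.8 kcal/mol too high.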